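The bonds to account for in `c1coc(/[C:3]([CH3:8])=[CH:1]/[CH:2]=[O:4])n1>>c1coc([C:3](=[CH2:8])/[CH:1]=[CH:2]\[OH:4])n1` are H8-O4, which forms, and H8-C8, which breaks. H8 starts on the methyl carbon C8 and ends on the carbonyl oxygen O4, and the chain between those two atoms runs C8, C3, C1, C2, O4. That chain has to reorganise as well: C8-C3 rises to a double bond, C3-C1 drops to a single bond, C1-C2 rises to a double bond and C2-O4 drops to a single bond. The five-membered ring with its oxygen and nitrogen is drawn alike on both sides. The step drawn here, read from left to right, is a [1,5] sigmatropic shift of hydrogen from a methyl group, cis to the carbonyl group, to the oxygen of an enone or enal, giving a dienol.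

What does a sceptic need to know before trusting a barrier for this step? Its level, to begin with, and the structures it stands on. The saddle point and the minima on both sides were optimised at B3LYP-D3(BJ)/def2-SVP in gas phase, and every other level here is a single point on those structures. How high is the barrier at the level of the geometry? Does the number stay put when the level changes, and if it differs, in which direction and by how much?

What follows is electronic energy at B3LYP-D3(BJ)/def2-SVP in the gas phase, with each barrier counted from the reactant at its lowest located minimum, wherever nothing else is named. The starting figure for the step is a barrier of 28.4 kcal/mol at B3LYP-D3(BJ)/def2-SVP in the gas phase, in electronic energy, above the reactant at its lowest located minimum. A second level, on the same structures, gives a barrier of 32.2 kcal/mol at B3LYP/6-31G(d)//B3LYP-D3(BJ)/def2-SVP in the gas phase, in electronic energy, above the reactant at its lowest located minimum. A third, with a different functional and a different basis set, gives a barrier of 31.3 kcal/mol at ωB97X-D/6-311+G(d,p)//B3LYP-D3(BJ)/def2-SVP in the gas phase, in electronic energy, above the reactant at its lowest located minimum.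

The same question goes to the far end of the path: where does the dienol stand against the enal it came from? The level of the geometry offers a reaction energy of 2.1 kcal/mol at B3LYP-D3(BJ)/def2-SVP in the gas phase, in electronic energy, between the reactant and the product, each at its lowest located minimum. The second level brings a reaction energy of 8.2 kcal/mol at B3LYP/6-31G(d)//B3LYP-D3(BJ)/def2-SVP in the gas phase, in electronic energy, between the reactant and the product, each at its lowest located minimum. The third level brings a reaction energy of 4.0 kcal/mol at ωB97X-D/6-311+G(d,p)//B3LYP-D3(BJ)/def2-SVP in the gas phase, in electronic energy, between the reactant and the product, each at its lowest located minimum.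

What remains to be asked is the size and direction of each difference in the barrier, measured against the level at which the structures were found. Going from B3LYP-D3(BJ)/def2-SVP to B3LYP/6-31G(d)//B3LYP-D3(BJ)/def2-SVP, in electronic energy in the gas phase, raises the barrier, counted from the reactant at its lowest located minimum, by 3.8 kcal/mol. For the third level, going from B3LYP-D3(BJ)/def2-SVP to ωB97X-D/6-311+G(d,p)//B3LYP-D3(BJ)/def2-SVP, in electronic energy in the gas phase, raises the barrier, counted from the reactant at its lowest located minimum, by 2.9 kcal/mol.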